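`Cl[B:3](Cl)[CH2:2]/[CH:1]=[CH:8]/C1CCC1`

The bonds to settle are B3-C8, which forms, and B3-C2, which breaks, in `Cl[B:3](Cl)[CH2:2]/[CH:1]=[CH:8]/C1CCC1>>Cl[B:3](Cl)[C@@H:8](C1CCC1)[CH:1]=[CH2:2]`. Boron keeps its two chlorines on both sides of the arrow and changes only its carbon partner, from C2 on the left to C8 on the right. In the same step, C2-C1 rises to a double bond and C1-C8 drops to a single bond. The cyclobutyl group stays on C8 throughout. As drawn, from left to right, this step is a 1,3-borotropic shift of an allylboron compound.

Where do the structures behind the energies come from? The saddle point and the minima on both sides were optimised at B3LYP-D3(BJ)/def2-SVP, and each of the remaining levels is a single point on those geometries. What, then, does the geometry's own level say about the barrier and the two ends of the step? For all that comes now, unless the sentence names something else, read every energy as electronic energy at B3LYP-D3(BJ)/def2-SVP in the gas phase and every barrier as measured from the reactant at its lowest located minimum. The allyl unit has to pass a 23.8 kcal/mol barrier above the reactant at its lowest located minimum, in electronic energy at B3LYP-D3(BJ)/def2-SVP in the gas phase. Between its two ends the step has a reaction energy of 2.2 kcal/mol between the reactant and the product, each at its lowest located minimum, in electronic energy at B3LYP-D3(BJ)/def2-SVP in the gas phase.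

What does M06-2X/6-31G(d) make of these structures? The boron shift here has a 17.8 kcal/mol barrier above the reactant at its lowest located minimum, in electronic energy at M06-2X/6-31G(d)//B3LYP-D3(BJ)/def2-SVP in the gas phase. The two ends stand at a reaction energy of 2.4 kcal/mol between the reactant and the product, each at its lowest located minimum, in electronic energy at M06-2X/6-31G(d)//B3LYP-D3(BJ)/def2-SVP in the gas phase. With B3LYP-D3(BJ)/def2-SVP as the reference, M06-2X/6-31G(d)//B3LYP-D3(BJ)/def2-SVP gives a barrier, counted from the reactant at its lowest located minimum, that is 6.0 kcal/mol lower, in electronic energy in the gas phase.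

The next question goes to PBE0-D3(BJ)/def2-TZVP: what number does a single point there put on the same saddle point? The calculation arrives at a 19.7 kcal/mol barrier above the reactant at its lowest located minimum, in electronic energy at PBE0-D3(BJ)/def2-TZVP//B3LYP-D3(BJ)/def2-SVP in the gas phase. For the ends of the step it has a reaction energy of 3.0 kcal/mol between the reactant and the product, each at its lowest located minimum, in electronic energy at PBE0-D3(BJ)/def2-TZVP//B3LYP-D3(BJ)/def2-SVP in the gas phase. With B3LYP-D3(BJ)/def2-SVP as the reference, PBE0-D3(BJ)/def2-TZVP//B3LYP-D3(BJ)/def2-SVP gives a barrier, counted from the reactant at its lowest located minimum, that is 4.1 kcal/mol lower, in electronic energy in the gas phase.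

And ωB97X-D/def2-TZVP, on the geometries from the start? Passage from C2 to C8 costs a 22.4 kcal/mol barrier above the reactant at its lowest located minimum, in electronic energy at ωB97X-D/def2-TZVP//B3LYP-D3(BJ)/def2-SVP in the gas phase. Reactant and product are separated by a reaction energy of 2.3 kcal/mol between the reactant and the product, each at its lowest located minimum, in electronic energy at ωB97X-D/def2-TZVP//B3LYP-D3(BJ)/def2-SVP in the gas phase. With B3LYP-D3(BJ)/def2-SVP as the reference, ωB97X-D/def2-TZVP//B3LYP-D3(BJ)/def2-SVP gives a barrier, counted from the reactant at its lowest located minimum, that is 1.4 kcal/mol lower, in electronic energy in the gas phase.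

That leaves ωB97M-V/def2-TZVP, the last of the single points: what does it assign to this saddle point and to the two minima? Here the step has a 20.9 kcal/mol barrier above the reactant at its lowest located minimum, in electronic energy at ωB97M-V/def2-TZVP//B3LYP-D3(BJ)/def2-SVP in the gas phase. Its two ends come out at a reaction energy of 1.8 kcal/mol between the reactant and the product, each at its lowest located minimum, in electronic energy at ωB97M-V/def2-TZVP//B3LYP-D3(BJ)/def2-SVP in the gas phase. With B3LYP-D3(BJ)/def2-SVP as the reference, ωB97M-V/def2-TZVP//B3LYP-D3(BJ)/def2-SVP gives a barrier, counted from the reactant at its lowest located minimum, that is 2.9 kcal/mol lower, in electronic energy in the gas phase.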